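`C[C:2]1(C)[CH:6]=[CH:4][C:1](c2ccccn2)=[CH:5][S:8]1`

Two methyl groups sit on C2, the saturated ring carbon bonded to S8, and a pyridine ring sits on C1, next to C5. The reactant is a six-membered ring with one sulfur atom in it. C4, C5 and C6 each carry one hydrogen. The reaction as drawn is `C[C:2]1(C)[CH:6]=[CH:4][C:1](c2ccccn2)=[CH:5][S:8]1>>C[C:2](C)=[CH:6]/[CH:4]=[C:1](/c1ccccn1)[CH:5]=[S:8]`.

As drawn, from left to right, this step is a six-electron ring opening of a 2H-thiopyran, in which the bond from sulfur to the saturated ring carbon breaks, to an open-chain thiocarbonyl compound with a cis middle double bond.

Only S8-C2 breaks. On the drawn right-hand side, S8-C5, C2-C6 and C4-C1 each rise to a double bond, and C6-C4 and C1-C5 each drop to a single bond. C2 ends up as an alkene carbon that keeps both methyl groups. The pyridine ring stays on C1.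

The forecaster reasoned that these shifts would be a single continuous event, and it expected one stage through one transition state. The forecaster thought that the two methyl groups on C2 would lower the cost of the cleavage. The forecaster argued that a carbon-sulfur double bond would be a weak one to pay for, and it expected the open form to lie above the closed ring. From the structures one would expect a step that climbs like this to have a late transition state, with S8-C2 already long. The forecaster judged that the methyl help and the thiocarbonyl cost would pull against each other, and it guessed its barrier from that balance.

For the numbers along the path, the level is B3LYP-D3(BJ)/def2-SVP in the gas phase, the energies are given in electronic energy and a barrier is counted from the minimum at the reactant end of the path, unless something else is named. Charges are IAO charges and bond orders are Wiberg bond orders in the IAO basis. As to the shape of the path, the blind forecast that the path would run in one stage holds: the path has a single stage.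

The bond to watch is S8-C2: 23% of the way along the stretch of the path in which the bonds change, the electronic energy at B3LYP-D3(BJ)/def2-SVP in the gas phase lies 13.1 kcal/mol above the minimum at the reactant end of the path; S8-C2 measures 2.20 Å (bond order 0.78).

Where does the transition state lie? The transition state is reached at 73% of the stretch of the path in which the bonds change. The blind forecast that the transition state would be late holds: early or late is judged here by the bond order: the breaking bond has come 79% of its way at the transition state (early under 40%, late over 60%), which makes it late; the place on the way, in per cent of the stretch, is a second measure.

How high is the pass? The climb comes out as a barrier of 31.0 kcal/mol above the minimum at the reactant end of the path, in electronic energy at ωB97M-V/def2-TZVP//B3LYP-D3(BJ)/def2-SVP in the gas phase. The path's own profile has a barrier of 23.2 kcal/mol above the minimum at the reactant end of the path, in electronic energy at B3LYP-D3(BJ)/def2-SVP in the gas phase. On the height of the barrier, the blind forecast of 27.0 kcal/mol for the barrier in electronic energy above the minimum at the reactant end of the path at B3LYP-D3(BJ)/def2-SVP in the gas phase turned out 3.8 kcal/mol too high.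

Again the bond to read is S8-C2: 76% of the way along the stretch of the path in which the bonds change, the electronic energy at B3LYP-D3(BJ)/def2-SVP in the gas phase lies 23.2 kcal/mol above the minimum at the reactant end of the path; S8-C2 measures 2.74 Å (bond order 0.20). The path goes on beyond the point at 76% of that stretch: the energy there is still 2.4 kcal/mol above the minimum at the product end of the path. The calculation gives a 20.8 kcal/mol reaction energy between the minima at the two ends of the path, in electronic energy at B3LYP-D3(BJ)/def2-SVP in the gas phase.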